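`CC/[N:5]=[CH:1]/[CH:7]=[CH:3]\[O:8][SiH:2](C)C`

An ethyl group sits on N5 and a dimethylsilyl group on O8, and each of the three carbons between these two atoms, C1, C7 and C3, carries one hydrogen. The reaction as drawn is `CC/[N:5]=[CH:1]/[CH:7]=[CH:3]\[O:8][SiH:2](C)C>>CC[N:5](/[CH:1]=[CH:7]\[CH:3]=[O:8])[SiH:2](C)C`. The step drawn here, read from left to right, is a 1,5-shift of a silyl group from oxygen to nitrogen. The reactant, `CC/[N:5]=[CH:1]/[CH:7]=[CH:3]\[O:8][SiH:2](C)C`, is an open chain that combines an imine, with its carbon C1 and its nitrogen N5, and a silyl enol ether, with O8 on the alkene carbon C3. The product, `CC[N:5](/[CH:1]=[CH:7]\[CH:3]=[O:8])[SiH:2](C)C`, is an open chain that combines an aldehyde, with C3 as its carbonyl carbon, and an enamine, with N5 as its nitrogen. Neither structure carries a formal charge or contains a ring. The silicon of the dimethylsilyl group, Si2, has a hydrogen of its own. N5-Si2 is the new bond on the product side, and O8-Si2 is lost. C3-O8 rises to a double bond, and C7-C3 drops to a single bond. C1-C7 rises to a double bond, and N5-C1 drops to a single bond. The imine double bond of the reactant is drawn with the ethyl group and C7 on opposite sides. The reactant's double bond between C7 and C3 is drawn with C1 and O8 on the same side, and the product's double bond between C1 and C7 is drawn with N5 and C3 on the same side. Both reaction energies are differences between the reactant and the product, each at its lowest located minimum, product side less reactant side; energies, geometries and harmonic frequencies alike come from B3LYP-D3(BJ)/def2-SVP, gas phase; throughout this class one molecule becomes another. This step's reaction energy: -1.6 kcal/mol in electronic energy, -0.7 kcal/mol with zero-point energy; the correction is +0.9 kcal/mol. Zero-point energy is what vibrations hold even at absolute zero; no molecule is gained or lost here, so the correction reflects stiffer or softer vibrations, not more or fewer of them. Over all 14,077 computed steps in which one molecule becomes another, whatever their class, none larger than 26 non-hydrogen atoms, the correction has a median of 0.0 kcal/mol, and four in five lie between -0.9 kcal/mol and +1.8 kcal/mol; a step of an unknown class can go by its electronic reaction energy alone, give or take 1.8 kcal/mol. Set apart as this class, 66 counted steps show a median correction of +0.7 kcal/mol, with +0.3 kcal/mol to +1.0 kcal/mol for four in five; this step's own correction lies inside that range. On a further step of the class the estimate of the reaction energy with zero-point energy is its electronic reaction energy plus 0.7 kcal/mol, give or take 0.4 kcal/mol, that range's farthest reach from its median; the margins told here describe the correction's spread, not the reaction energy's accuracy. This step by the coarser rule: -1.6 kcal/mol unchanged, against -0.7 kcal/mol from the calculation, a gap of 0.9 kcal/mol, inside that rule's margin of 1.8 kcal/mol. The class's rule yields -1.6 kcal/mol plus 0.7 kcal/mol, that is -0.9 kcal/mol, and leaves 0.2 kcal/mol to the computed -0.7 kcal/mol: inside the class's margin of 0.4 kcal/mol; the nearer estimate is the class's.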